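`N=[C:7]=[CH2:5].O=C[NH:6][CH3:9]`

The question is what barrier the step below has, where it stands among its class, and what allowance a next step of that class needs. The bonds C5-H9 and C7-H6 have to form and the bonds H9-C9 and H6-N6 have to break in `N=[C:7]=[CH2:5].O=C[NH:6][CH3:9]>>[H]/N=[CH:7]\[CH3:5].O=C[N:6]=[CH2:9]`. In this step two carbon-hydrogen bonds form, a carbon-hydrogen bond breaks, a hydrogen-nitrogen bond breaks, a carbon-nitrogen single bond becomes a double bond and a carbon-carbon double bond becomes a single bond; the steps of its class, steps that start from two molecules, taken from a public data set and computed anew, all share this pattern of bonds between the same elements. The class takes in which changing bonds share an atom and leaves out all else in a structure; in size the members go up to 10 non-hydrogen atoms. One molecule, `[CH2:5]=[C:7]=N`, is ketenimine: C7 stands between two double bonds, one to the methylene carbon C5 and one to a nitrogen that bears one hydrogen, and C7 itself bears no hydrogen. The other molecule, `[CH3:9][NH:6]C=O`, is a formamide: N6 bears the formyl group, the hydrogen H6 and the methyl carbon C9, and H9 is one of the three hydrogens on C9. C5-C7 drops to a single bond and C9-N6 rises to a double bond. At the saddle point the reacting atoms C5, C7, H6, N6, C9 and H9 form a ring of six atoms. The products are `[H]/N=[CH:7]\[CH3:5]`, an imine in which C5 is now a methyl carbon and C7 now bears the former H6, and `[CH2:9]=[N:6]C=O`, in which the formyl group on N6 stays beside a new double bond to the methylene carbon C9. The geometries come from B3LYP-D3(BJ)/def2-SVP; the barriers, electronic energies in the gas phase, count from the separated molecules. This step's barrier is 54.3 kcal/mol at B3LYP-D3(BJ)/def2-SVP and 65.8 kcal/mol at ωB97M-V/def2-TZVP: it moves by +11.5 kcal/mol. Of its class 62 steps are computed alike: for them that move has a median of +10.6 kcal/mol, and eight of ten lie between +9.3 kcal/mol and +12.2 kcal/mol: this step lies inside that span. For a next step computed alike expect the barrier at ωB97M-V/def2-TZVP within 1.6 kcal/mol of its barrier at B3LYP-D3(BJ)/def2-SVP plus the class's median: the sum lay that near in eight of ten or more of the steps counted. If nothing is added, this step's barrier at B3LYP-D3(BJ)/def2-SVP is 11.5 kcal/mol off the one at ωB97M-V/def2-TZVP; with the median added the sum reads 64.9 kcal/mol and misses by 0.9 kcal/mol: within the allowance. This step is itself among the 62 steps counted.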